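What changes, atom by atom, when this ketene meets this alkyne?

Start with the groups on and next to the reacting atoms, as the drawing has them: `CC[C:1](=[C:2]=[O:5])[C:4](C)=[O:7].C[C:10]#[C:6]C>>CC[c:1]1[c:2](=[O:5])[c:6](C)[c:10](C)[o:7][c:4]1C`.

The step drawn here, read from left to right, is a [4+2] cycloaddition of an alpha-oxoketene with an alkyne to a 4H-pyran-4-one.

The alpha-oxoketene has C1 at its centre. C1 carries an ethyl group, is doubly bonded to the ketene carbon C2, which ends in O5, and is singly bonded to C4, the carbonyl carbon of an acetyl group whose oxygen is O7. The alkyne has C6 and C10 joined by a triple bond, with one methyl group on each of them. On the right stands a single molecule, built on a six-membered ring that runs C1, C2, C6, C10, O7, C4, with O7 as its one ring oxygen and O5 outside the ring on C2. Two bonds are new there: O7-C10 ties the acetyl oxygen to one alkyne carbon, and C2-C6 ties the ketene carbon to the other. No drawn bond breaks outright. C10-C6, triple on the left, is a double bond on the right. O7-C4 drops to a single bond, C4-C1 rises to a double bond, and C1-C2 drops to a single bond.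

Reaction energies are differences between the separate, relaxed molecules of the two sides; the comparison is of electronic energies in the gas phase; the geometries come from B3LYP-D3(BJ)/def2-SVP and stay the same at both levels.

From B3LYP/def2-SVP to B3LYP-D3(BJ)/def2-SVP this step's reaction energy goes from -54.5 kcal/mol to -62.3 kcal/mol; the shift is -7.8 kcal/mol.

Within the class, over 277 counted steps, the shift has a median of -6.0 kcal/mol, eight of ten from -7.2 kcal/mol to -4.8 kcal/mol; among those counted, this step lies under that span.

Given a further step of the class, the reaction energy at B3LYP-D3(BJ)/def2-SVP is estimated as the one at B3LYP/def2-SVP less 6.0 kcal/mol, usually to within 1.2 kcal/mol, that span's farthest reach from its median; what the margin covers is the shift's spread among the counted steps, not the error of either level.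

Applied to this step, the rule turns -54.5 kcal/mol into -60.5 kcal/mol (less 6.0 kcal/mol), against -62.3 kcal/mol at B3LYP-D3(BJ)/def2-SVP, a gap of 1.8 kcal/mol, outside the margin.

How often such an estimate holds was counted on some computed cases of the class; for further cases it may hold less often.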